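What happens to the bonds in the step `C[Si](C)(C)[C@H:5]1[CH:4]=[CH:1][O:6]1>>C[Si](C)(C)/[CH:5]=[CH:4]/[CH:1]=[O:6]`, and how high is its barrier?

The one bond that has to be broken is O6-C5, and no bond has to be made between atoms that start apart. Three further bonds change their order as drawn: O6-C1 rises to a double bond, C4-C5 rises to a double bond, and C1-C4 drops to a single bond.

The reactant is a four-membered ring of one oxygen and three carbons. C5 is the saturated ring carbon: it carries the trimethylsilyl group and one hydrogen, and it is the stereocentre of the molecule. C1 and C4 each carry one hydrogen and are joined by the ring's double bond. O6 holds the ring together by two single bonds, one to C1 and one to C5. Once O6-C5 is lost, the ring is open, and its atoms form a chain running O6, C1, C4, C5. Every atom keeps its neighbours except O6 and C5, which part company.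

Two curved arrows describe the electrons: the pair of O6-C5 passes to C4-C5, and the pi pair of C1-C4 passes to O6-C1.

The product is drawn as an open chain. C1 is an aldehyde carbon, double-bonded to O6 and bearing one hydrogen. The double bond C4-C5 is drawn trans, with the trimethylsilyl group on C5 and the aldehyde group on C4 on opposite sides. C5 has three neighbours in the product and is a stereocentre no longer. The silicon stays on C5. No atom enters or leaves, so the step is an isomerisation, and neither side bears a formal charge.

What remains is the height of the saddle point that joins these two structures.

Each number in a solvent rests on single points at the gas-phase geometries, in electronic energy at B3LYP-D3(BJ)/def2-SVP, and is set against the gas phase; the barrier is counted from the minimum at the reactant end of the path; up to 0.5 kcal/mol counts as about the same.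

The calculation finds a barrier of 25.3 kcal/mol in the gas phase.

The conductor-like model lowers the barrier by 1.2 kcal/mol in acetonitrile and lowers it by 0.6 kcal/mol in toluene.

SMD lowers the barrier by 0.6 kcal/mol in acetonitrile and lowers it by 0.2 kcal/mol in toluene: the second counts as about the same as in the gas phase.

Between the conductor-like model and SMD the barrier differs most for acetonitrile: by 0.6 kcal/mol, SMD's being the higher.

Charges are IAO charges.

The labelled atoms are O6, C1, C4 and C5, the atoms of the drawn ring of the reactant; at them O6-C5 breaks, O6-C1 rises to a double bond, C4-C5 rises to a double bond and C1-C4 drops to a single bond.

Signs aside, the labelled atoms bear 0.20 e more charge at the transition state than at the reactant end of the path.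

Of every 100 steps computed alike whose labelled atoms bear over 0.10 e more charge, signs aside, at the transition state, acetonitrile in the conductor-like model lowers the barrier in 64, leaves it about the same in 20 and raises it in 16: this step is one of the 64 with the lower barrier; in SMD acetonitrile lowers this step's barrier.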